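In `c1cc([C:4]#[N+:3][CH-:2][C:7](C2CC2)=[O:1])co1>>c1cc(-[c:4]2[o:1][c:7](C3CC3)[cH:2][n:3]2)co1`, a cyclopropyl group sits on C7, which also carries O1 as its carbonyl oxygen, and a furan ring sits on C4. C7 is bonded to C2, the carbon with the formal negative charge, and C2 is bonded to N3, the formal positive centre, which is triply bonded to C4. The one new bond in the drawing is C4-O1, and it closes the ring of the product. As drawn, C7-O1 drops to a single bond, C2-C7 rises to a double bond, and C4-N3 drops from a triple to a double bond. The step drawn here, read from left to right, is a ring closure of a C-acyl nitrile ylide to an oxazole.

The saddle point of this step and the minima on both sides were optimised at B3LYP-D3(BJ)/def2-SVP in the gas phase, and every other level discussed here is a single point on those geometries. The structures leave two questions open. How far does the barrier differ from level to level? And how far does the reaction energy differ?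

Unless the sentence names something else, read every energy as electronic energy at B3LYP-D3(BJ)/def2-SVP in the gas phase and every barrier as measured from the reactant at its lowest located minimum. The first single point keeps the basis set of the optimisation: in electronic energy in the gas phase, the change from B3LYP-D3(BJ)/def2-SVP to B3LYP/def2-SVP//B3LYP-D3(BJ)/def2-SVP moves the barrier, counted from the reactant at its lowest located minimum, by 0.8 kcal/mol: the two values count as about the same. The next three levels share one basis set. With the first of them, in electronic energy in the gas phase, the change from B3LYP-D3(BJ)/def2-SVP to M06-2X/def2-TZVP//B3LYP-D3(BJ)/def2-SVP moves the barrier, counted from the reactant at its lowest located minimum, by 0.1 kcal/mol: the two values count as about the same. With the second, in electronic energy in the gas phase, the change from B3LYP-D3(BJ)/def2-SVP to PBE0-D3(BJ)/def2-TZVP//B3LYP-D3(BJ)/def2-SVP moves the barrier, counted from the reactant at its lowest located minimum, by 0.0 kcal/mol: the two values count as about the same. With the third, in electronic energy in the gas phase, the change from B3LYP-D3(BJ)/def2-SVP to ωB97M-V/def2-TZVP//B3LYP-D3(BJ)/def2-SVP moves the barrier, counted from the reactant at its lowest located minimum, by 0.3 kcal/mol: the two values count as about the same. The remaining level has a basis set of its own: in electronic energy in the gas phase, the change from B3LYP-D3(BJ)/def2-SVP to ωB97X-D/6-311+G(d,p)//B3LYP-D3(BJ)/def2-SVP moves the barrier, counted from the reactant at its lowest located minimum, by 0.7 kcal/mol: the two values count as about the same.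

As for the barriers themselves, on the geometries optimised at B3LYP-D3(BJ)/def2-SVP, the saddle point's and those of the minima on both sides, the barrier in electronic energy above the reactant at its lowest located minimum in the gas phase comes to 2.0 kcal/mol at B3LYP-D3(BJ)/def2-SVP, 2.8 kcal/mol at B3LYP/def2-SVP, 1.9 kcal/mol at M06-2X/def2-TZVP, 2.0 kcal/mol at PBE0-D3(BJ)/def2-TZVP, 1.7 kcal/mol at ωB97M-V/def2-TZVP and 2.7 kcal/mol at ωB97X-D/6-311+G(d,p).

Now the reaction energies, in the same order of levels. The geometry's own level yields a reaction energy that comes to -38.7 kcal/mol between the reactant and the product, each at its lowest located minimum, in electronic energy at B3LYP-D3(BJ)/def2-SVP in the gas phase. Next stands a reaction energy that comes to -38.0 kcal/mol between the reactant and the product, each at its lowest located minimum, in electronic energy at B3LYP/def2-SVP//B3LYP-D3(BJ)/def2-SVP in the gas phase. For the first of the three levels on one basis set, the calculation finds a reaction energy that comes to -45.0 kcal/mol between the reactant and the product, each at its lowest located minimum, in electronic energy at M06-2X/def2-TZVP//B3LYP-D3(BJ)/def2-SVP in the gas phase. The second has a reaction energy that comes to -43.8 kcal/mol between the reactant and the product, each at its lowest located minimum, in electronic energy at PBE0-D3(BJ)/def2-TZVP//B3LYP-D3(BJ)/def2-SVP in the gas phase. The third has a reaction energy that comes to -46.4 kcal/mol between the reactant and the product, each at its lowest located minimum, in electronic energy at ωB97M-V/def2-TZVP//B3LYP-D3(BJ)/def2-SVP in the gas phase. The series closes with a reaction energy that comes to -43.1 kcal/mol between the reactant and the product, each at its lowest located minimum, in electronic energy at ωB97X-D/6-311+G(d,p)//B3LYP-D3(BJ)/def2-SVP in the gas phase.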